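Which bonds have to be made and broken in `O=[C:6]=[CH2:9].BrC=[C:3]=[O:4]>>O=[C:6]1[CH2:9]/[C:3](=C\Br)[O:4]1`?

As drawn, from left to right, this step is a [2+2] cycloaddition of two ketenes to a 4-alkylidene beta-lactone (the diketene type).

Two bonds form: C9-C3 and C6-O4. None is lost outright. C9-C6, double on the left side, drops to a single bond, and C3-O4, double on the left side, drops to a single bond.

Which molecules carry these atoms? In `[CH2:9]=[C:6]=O`, the parent ketene, the reacting atoms are the methylene end C9 and the central carbon C6. In `[O:4]=[C:3]=CBr`, bromoketene, they are the central carbon C3 and its oxygen O4.

What stands on the right side? `O=C1C/C(=C\Br)O1` is one molecule with a four-membered ring.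

What sits at the reacting atoms? C9 bears two hydrogens, while C6 and C3 bear none. Bromine stands on none of the four reacting atoms: its carbon, which carries one hydrogen, is bonded to C3 and lies outside the ring of the product.

Both reaction energies are taken between the separate, relaxed molecules of the two sides, the reactant side's energy being taken off the product side's; geometries, harmonic frequencies and energies are all computed at B3LYP-D3(BJ)/def2-SVP in the gas phase; throughout this class two molecules become one; 298.15 K, every species an ideal gas at 1 atm.

This step has an electronic reaction energy of -31.4 kcal/mol; in free energy it stands at -14.4 kcal/mol: a correction of +17.0 kcal/mol.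

By itself the entropy term is +13.4 kcal/mol: of two molecules' translation and rotation only one molecule's is left in the product; the remaining +3.6 kcal/mol of the correction comes from zero-point energy and thermal enthalpy.

Leaving the class aside and counting all 22,021 computed steps in which two molecules become one, none larger than 28 non-hydrogen atoms, the middle one of the corrections is +18.1 kcal/mol; four in five stay between +16.1 kcal/mol and +19.7 kcal/mol; so a step of no known class is estimated by its electronic reaction energy plus 18.1 kcal/mol, with 2.0 kcal/mol as the margin. That count is mostly of cycloadditions, though, and a whole class of any kind can lie outside its margin, often at about 15 kcal/mol.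

Among 134 counted steps of this class the median correction is +17.4 kcal/mol; +16.9 kcal/mol to +18.1 kcal/mol holds four in five; this step's own correction lies inside that range.

The class's rule gives a further step's reaction energy in free energy as its electronic reaction energy plus 17.4 kcal/mol, give or take 0.7 kcal/mol, that range's farthest reach from its median; both margins are on the correction between the two kinds of energy, neither on the level's own error.

For this step the coarser estimate is -13.3 kcal/mol, the computed value -14.4 kcal/mol: 1.1 kcal/mol away, inside the coarser rule's margin of 2.0 kcal/mol.

By the class's median, -31.4 kcal/mol plus 17.4 kcal/mol, the estimate for this step is -14.0 kcal/mol: a gap of 0.4 kcal/mol to the computed -14.4 kcal/mol, inside the class's margin of 0.7 kcal/mol; of the two the class's rule lands nearer.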